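`CC(C)(C)O/[C:7]([CH:4]=[CH2:6])=[CH:11]/[CH:8]=[CH:9]\[CH3:3]>>CC(C)(C)O[C:7](=[CH:4]/[CH3:6])/[CH:11]=[CH:8]\[CH:9]=[CH2:3]`

`N#Cc1cccc(/[C:7]([CH:4]=[CH2:6])=[CH:11]/[CH:8]=[CH:9]\[CH3:3])c1>>N#Cc1cccc([C:7](=[CH:4]/[CH3:6])/[CH:11]=[CH:8]\[CH:9]=[CH2:3])c1`

The two reactions drawn here belong to one class: read from left to right, each is a [1,7]-sigmatropic hydrogen shift.

Both reactions share one carbon skeleton: an open chain of seven carbons, running C6, C4, C7, C11, C8, C9, C3, drawn with three conjugated double bonds, C4-C6, C7-C11 and C8-C9. Each reactant is a substituted heptatriene, with C6 as its methylene end and C3 as a methyl end that carries H3. In the tert-butoxy member and the 3-cyanophenyl member alike, the H3-C3 bond breaks and the H3-C6 bond forms, so H3 passes from one end of the chain to the other. Along the chain, in the same step, C3-C9 rises to a double bond, C9-C8 drops to a single bond, C8-C11 rises to a double bond, C11-C7 drops to a single bond, C7-C4 rises to a double bond and C4-C6 drops to a single bond. The one group that differs stands on C7. In the tert-butoxy member, C7 carries a tert-butyl group through an oxygen atom; in the 3-cyanophenyl member, it carries a benzene ring directly, with a cyano group meta to C7. C7 takes part in neither bond to H3: it lies two bonds from C6 and four bonds from C3, and C11-C7 and C7-C4 both change order at it. Each product is a conjugated triene on the same seven carbons, with C3 as the methylene end and C6 as the methyl end that holds H3.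

The two barriers have the same kind of zero: the reactant at its lowest located minimum; each structure is optimised at B3LYP-D3(BJ)/def2-SVP, and the harmonic frequencies are computed on it at the same level; at 1.0 kcal/mol or less a gap counts as too close to call; the numbers compared are barriers at B3LYP-D3(BJ)/def2-SVP in the gas phase; for the free energies every molecule counts as an ideal gas at 1 atm and 298.15 K.

In electronic energy, the tert-butoxy member has a barrier of 22.9 kcal/mol and the 3-cyanophenyl member one of 21.7 kcal/mol: the 3-cyanophenyl member has the lower barrier, by 1.2 kcal/mol.

In free energy one finds a barrier of 22.2 kcal/mol for the tert-butoxy member and of 21.3 kcal/mol for the 3-cyanophenyl member; with 0.9 kcal/mol between the two, the barriers are too close to call.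

The barriers move by -0.7 kcal/mol for the tert-butoxy member and by -0.4 kcal/mol for the 3-cyanophenyl member between electronic energy and free energy; taken as the 3-cyanophenyl member's barrier less the tert-butoxy member's, the gap is -1.2 kcal/mol in electronic energy and -0.9 kcal/mol in free energy, a move of 0.3 kcal/mol.

Taking the counted pairs of the class together, 164 pairs of 66 reactions, a gap moves by 0.3 kcal/mol in the median where a barrier moves by 0.7 kcal/mol (sizes alone), and by 0.7 kcal/mol or less in eight pairs of ten; the order that is called in electronic energy, in 102 pairs, stands in free energy in 79, is turned round in none and is too close to call in 23; the count takes in this pair too.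

When a further pair of the class is taken up, carry the gap over from electronic energy to free energy unchanged and allow 0.7 kcal/mol, which covers eight cases of ten; against a gap's 0.3 kcal/mol, a barrier's own median move is 0.7 kcal/mol: twice as much or more; how true the harmonic treatment is lies outside these numbers.

This pair's gap moves by 0.3 kcal/mol, within the allowance of 0.7 kcal/mol; the pair's order, called in electronic energy, comes too close to call in free energy.

How often such an estimate holds was counted on some computed cases of the class; for further cases it may hold less often.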